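`CC(C)(C)[C+]([CH:7]=[CH2:1])[C:2](C(F)(F)F)=[CH2:6]`

Note to self, on what "the barrier" means for this cation. The two reacting atoms, C1 and C6, are both methylene ends. C6 is doubly bonded to C2, and C2 carries a trifluoromethyl group. C1 is doubly bonded to C7, which carries one hydrogen. C2 and C7 are both attached to one unlabelled carbon, which holds the formal positive charge and bears a tert-butyl group. So the chain runs from C6 through C2, the charged carbon and C7 to C1, five carbons in all, and its two ends can meet.

The step as drawn: `CC(C)(C)[C+]([CH:7]=[CH2:1])[C:2](C(F)(F)F)=[CH2:6]>>CC(C)(C)C1=[C:2](C(F)(F)F)[CH2:6][CH2:1][CH+:7]1`.

The step drawn here, read from left to right, is a 4 pi electrocyclic ring closure of a pentadienyl cation.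

Reading across the arrow, C1-C6 forms. C1-C7 drops to a single bond, and so does C2-C6. The product holds a five-membered ring. In it the carbon bearing the tert-butyl group is doubly bonded to C2, and the formal positive charge stands on C7.

Three things are open. How high is the saddle point on the way to that ring? From which point is that height counted? And how far does the figure move when the same geometries go to other levels?

One convention for everything below: unless something else is named, an energy here is an electronic energy at ωB97M-V/def2-TZVP on geometries from B3LYP-D3(BJ)/def2-SVP in the gas phase, and a barrier is counted from the reactant at its lowest located minimum. For this closure the calculation finds a barrier in electronic energy above the reactant at its lowest located minimum at ωB97M-V/def2-TZVP//B3LYP-D3(BJ)/def2-SVP in the gas phase that comes to 6.6 kcal/mol.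

Now the starting point of the count. One molecule goes in, so there is no pair of partners and no complex to weigh up. The closure also carries a barrier in electronic energy above the minimum at the reactant end of the path at ωB97M-V/def2-TZVP//B3LYP-D3(BJ)/def2-SVP in the gas phase that comes to 6.6 kcal/mol.

Next, the same geometries at other levels. The barrier in electronic energy above the reactant at its lowest located minimum in the gas phase, always with the saddle point and the minima on both sides as optimised at B3LYP-D3(BJ)/def2-SVP, comes to 7.3 kcal/mol at B3LYP-D3(BJ)/def2-SVP, 7.5 kcal/mol at M06-2X/def2-TZVP, 5.4 kcal/mol at PBE0-D3(BJ)/def2-SVP and 6.6 kcal/mol at ωB97M-V/def2-TZVP.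

How far does each one sit from the level of the geometry itself? Set against B3LYP-D3(BJ)/def2-SVP, M06-2X/def2-TZVP//B3LYP-D3(BJ)/def2-SVP moves the barrier, counted from the reactant at its lowest located minimum, by 0.2 kcal/mol, which counts as about the same, both in electronic energy in the gas phase. Set against B3LYP-D3(BJ)/def2-SVP, PBE0-D3(BJ)/def2-SVP//B3LYP-D3(BJ)/def2-SVP lowers the barrier, counted from the reactant at its lowest located minimum, by 1.9 kcal/mol, both in electronic energy in the gas phase.

Last, where the step leads. The closure has a -20.9 kcal/mol reaction energy in electronic energy between the minima at the two ends of the path at B3LYP-D3(BJ)/def2-SVP in the gas phase. It also has a -23.0 kcal/mol reaction energy in electronic energy between the minima at the two ends of the path at ωB97M-V/def2-TZVP//B3LYP-D3(BJ)/def2-SVP in the gas phase.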